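What is the barrier of the step `CC(=O)OC[C:2]1=[CH:1][O:5][C:3]1(C)C>>CC(=O)OC[C:2]([CH:1]=[O:5])=[C:3](C)C`, and how does the quoted number change with the starting point of the count and with the level of theory?

C3 carries two methyl groups and is bonded to O5. Next to it, C2 carries a methylene group bearing the acetate ester and is drawn double to C1. C1 carries one hydrogen and is bonded to O5. The reactant `CC(=O)OC[C:2]1=[CH:1][O:5][C:3]1(C)C` holds a four-membered ring with one oxygen in it. The step drawn here, read from left to right, is a four-electron ring opening of a 2H-oxete. Reading the two sides of the arrow, O5-C3 breaks, O5-C1 rises to a double bond, C2-C3 rises to a double bond, and C1-C2 drops to a single bond. The methylene group with its ester and the two methyl groups stay in place on their carbons.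

How high is the saddle point between these two structures? From which point is its height counted? What do other levels make of the same geometries? And where does the step end?

What follows is electronic energy at ωB97M-V/def2-TZVP on geometries from B3LYP-D3(BJ)/def2-SVP in the gas phase wherever nothing else is named, with each barrier counted from the reactant at its lowest located minimum. The calculation gives this step a 25.8 kcal/mol barrier in electronic energy above the reactant at its lowest located minimum at ωB97M-V/def2-TZVP//B3LYP-D3(BJ)/def2-SVP in the gas phase.

Now the starting point of the count. The step begins from one molecule, so one partner enters the count. The path has a reactant end of its own, and that minimum is a starting point in its own right: the climb from there comes out as a 25.8 kcal/mol barrier in electronic energy above the minimum at the reactant end of the path at ωB97M-V/def2-TZVP//B3LYP-D3(BJ)/def2-SVP in the gas phase.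

Next comes the level of theory, with the structures left as they are. With the saddle point and the minima on both sides kept as optimised at B3LYP-D3(BJ)/def2-SVP, the barrier in electronic energy above the reactant at its lowest located minimum in the gas phase comes to 22.2 kcal/mol at B3LYP-D3(BJ)/def2-SVP, 25.0 kcal/mol at PBE0-D3(BJ)/def2-TZVP, 26.0 kcal/mol at ωB97X-D/def2-TZVP and 25.8 kcal/mol at ωB97M-V/def2-TZVP. Each of these can also be held against the level that produced the geometries. Taking the shifts in turn, set against B3LYP-D3(BJ)/def2-SVP, PBE0-D3(BJ)/def2-TZVP//B3LYP-D3(BJ)/def2-SVP raises the barrier, counted from the reactant at its lowest located minimum, by 2.8 kcal/mol, both in electronic energy in the gas phase. In the same way, set against B3LYP-D3(BJ)/def2-SVP, ωB97X-D/def2-TZVP//B3LYP-D3(BJ)/def2-SVP raises the barrier, counted from the reactant at its lowest located minimum, by 3.8 kcal/mol, both in electronic energy in the gas phase.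

The path ends at the open-chain product `CC(=O)OC[C:2]([CH:1]=[O:5])=[C:3](C)C`, where C1 is an aldehyde carbon and C3 still bears its two methyl groups. The step has a -17.1 kcal/mol reaction energy in electronic energy between the minima at the two ends of the path at ωB97M-V/def2-TZVP//B3LYP-D3(BJ)/def2-SVP in the gas phase. The path shows a -21.5 kcal/mol reaction energy in electronic energy between the minima at the two ends of the path at B3LYP-D3(BJ)/def2-SVP in the gas phase.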